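What changes in this step, and what should I allow for on its barrier when a next step of the same class comes along?

The groups on the reacting atoms stand in the drawing: `[CH2:3]=[NH+:9][CH2-:8].CCO[C:4](C)=[CH2:1]>>CCO[C@:4]1(C)[CH2:8][NH:9][CH2:3][CH2:1]1`.

The step drawn here, read from left to right, is a 1,3-dipolar cycloaddition of an azomethine ylide to an alkene.

In the ylide `[CH2:3]=[NH+:9][CH2-:8]`, C3 and C8 are methylene ends; N9 between them bears one hydrogen and the positive charge, and C8 bears the negative charge. In the alkene `[CH2:1]=[C:4](C)OCC`, C1 is a methylene end, and C4 bears a methyl group and an ethoxy group. Two bonds form: C3-C1 and C8-C4. C3-N9 drops to a single bond, and C1-C4 drops to a single bond. The product has a neutral five-membered ring with N9 as its one nitrogen; C3, C8 and C1 are ring methylene groups, and C4 is a ring carbon with four different substituents.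

Gas phase, electronic energies, barriers from the separated molecules; the geometries come from B3LYP-D3(BJ)/def2-SVP.

This step's barrier reads 4.8 kcal/mol at B3LYP-D3(BJ)/def2-SVP and 7.8 kcal/mol at B3LYP-D3(BJ)/def2-TZVP, a move by +3.0 kcal/mol.

In its class the 170 steps computed alike have a median move of +3.6 kcal/mol; eight of ten of those steps lie between +2.7 kcal/mol and +4.7 kcal/mol: this step lies inside that span.

The rule to carry over to a next step of this class computed alike: barrier at B3LYP-D3(BJ)/def2-SVP plus the class's median gives the barrier at B3LYP-D3(BJ)/def2-TZVP, within 1.1 kcal/mol for eight of ten or more of the steps counted.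

Taken as it is, this step's barrier at B3LYP-D3(BJ)/def2-SVP misses the one at B3LYP-D3(BJ)/def2-TZVP by 3.0 kcal/mol; adding the median gives 8.4 kcal/mol and leaves 0.6 kcal/mol: within the allowance.

This step is itself among the 170 steps counted.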